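Look at the groups on the reacting atoms in this reaction: `CC(C)[C:9]([C:3](C)=[O:10])=[C:5]=[O:7].C[CH:8]=[O:6]>>CC(C)[C:9]1=[C:3](C)[O:10][C@H:8](C)[O:6][C:5]1=[O:7]`. The step drawn here, read from left to right, is a [4+2] cycloaddition of an alpha-oxoketene with a carbonyl compound to a 1,3-dioxin-4-one. What sits on the larger molecule, `C[C:3](=[O:10])[C:9](=[C:5]=[O:7])C(C)C`? Its C9 carries an isopropyl group and an acetyl group, whose carbonyl carbon C3 bears a methyl group and a double bond to O10. C9 is also doubly bonded to the ketene carbon C5, and C5 is doubly bonded to O7. And the partner, `C[CH:8]=[O:6]`? This is acetaldehyde: C8 carries a methyl group and a hydrogen and is doubly bonded to O6. Which bonds are new? Two form, O10-C8 and C5-O6. C3-C9 rises to a double bond. Each of O10-C3, C9-C5 and C8-O6 drops to a single bond. What do you get? In `C[C:3]1=[C:9](C(C)C)[C:5](=[O:7])[O:6][C@@H:8](C)[O:10]1` the six ring atoms are C9, C3, O10, C8, O6 and C5. C8 is now a stereocentre, drawn with one configuration. The barriers told here are electronic energies, all at B3LYP-D3(BJ)/def2-SVP; nothing was optimised in a solvent model: the gas-phase geometries are kept, and the energy in such a model is computed on them as they are; the zero of every barrier is the separated molecules. In the gas phase this step's barrier is 3.0 kcal/mol; in a conductor-like polarizable continuum model of acetonitrile it is 6.0 kcal/mol; that makes a shift of +3.0 kcal/mol. Taking the 86 counted steps of the class together, the shifts centre on a median of +2.6 kcal/mol, with eight of ten inside +1.2 kcal/mol to +3.4 kcal/mol; this step belongs to those counted and lies within that span. Should a further step of the class come up, the barrier in the gas phase plus 2.6 kcal/mol serves as the estimate of the one in the conductor-like model of acetonitrile; the margin that goes with the estimate is 1.4 kcal/mol, the farthest that the span runs from its median; no error of a continuum model is in that margin, only the spread of the shift; with 1.4 kcal/mol of margin on 2.6 kcal/mol, eight cases of ten share the sign of the shift, while its size runs from +1.2 kcal/mol to +3.4 kcal/mol. Taking this step as the case, 3.0 kcal/mol plus 2.6 kcal/mol is 5.6 kcal/mol, beside 6.0 kcal/mol computed in the conductor-like model of acetonitrile; the gap, 0.4 kcal/mol, lies inside the margin; had nothing been added, 3.0 kcal/mol would lie between the two.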